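Here is today's step, so look at it with me: `C[N:3]([SiH3:6])[C:8](CC#N)=[O:4]>>C/[N:3]=[C:8](\CC#N)[O:4][SiH3:6]`. The forecaster's first thought was that silicon should be able to hold N3 and O4 both at the saddle point, roughly pentacoordinate. Now read the drawing yourself. On the left, N3 carries a methyl group and the silyl group, and it is joined to C8. C8 holds the carbonyl oxygen O4 and a cyanomethyl chain. On the right, the silyl group stands on O4. So Si6-O4 forms and Si6-N3 breaks, N3-C8 rises to a double bond and C8-O4 drops to a single bond. As drawn, from left to right, this step is a 1,3-shift of a silyl group from nitrogen to oxygen.

What would you say about the cost if you had only these structures? The forecaster reasoned that silicon tolerates such hypervalent arrangements well. It judged the ring at the saddle point and the lost amide conjugation to be the main costs. It thought the partial bond to oxygen and the soft, long silicon-heteroatom bonds would keep those costs in check. It expected the cyanomethyl group on C8 to raise the barrier slightly. And the shape of the saddle point? The forecaster reasoned that Si6-N3 must stretch substantially while Si6-O4 is only partly formed. It expected a central transition state. It also expected both partial bonds to be clearly lengthened, with Si6-N3 the longer of the two.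

Now open the calculation. The path runs in one stage. Start with the silicon-nitrogen bond. The path begins with Si6-N3 at 1.80 Å at the reactant end of the path, and the optimised structure has Si6-N3 at 2.04 Å at the transition state. The forecast of 2.08 Å for Si6-N3 came out 0.04 Å too long, which counts as a hit. What about the silicon-oxygen bond? In the same optimised structure you find Si6-O4 at 1.94 Å. The forecast of 1.95 Å for Si6-O4 came out 0.01 Å too long, which counts as a hit. The product end brings Si6-O4 at 1.72 Å at the product end of the path.

You need one definition for the next part: by bond order is meant the Wiberg bond order in the IAO basis, by charge the IAO charge, at B3LYP-D3(BJ)/def2-SVP. How far have the two silicon bonds come? At the transition state you read Si6-O4 with a bond order of 0.45 at the transition state and Si6-N3 with a bond order of 0.45. Si6-O4 has made 59% of its change in bond order, and Si6-N3 has made 47% of its change in bond order. The two forming and breaking bonds have made 53% of their change in bond order on average, and the structure carries a synchronicity of 0.89 at the transition state. The blind forecast that the transition state would be central holds: this is a central transition state.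

What about the backbone between the two heteroatoms? The same structure has N3-C8 with a bond order of 1.58 at the transition state and C8-O4 with a bond order of 1.29. And the atoms themselves? For nitrogen, the path opens with N3 with a charge of -0.42 e at the reactant end of the path and reaches N3 with a charge of -0.34 e at the transition state. For oxygen, you go from O4 with a charge of -0.47 e at the reactant end of the path to O4 with a charge of -0.53 e at the transition state. For silicon, you go from Si6 with a charge of 0.75 e at the reactant end of the path to Si6 with a charge of 0.78 e at the transition state.

That leaves the energies, and you should hear the convention for them. Unless something else is named, an energy here is an electronic energy at ωB97M-V/def2-TZVP on geometries from B3LYP-D3(BJ)/def2-SVP in the gas phase, and a barrier is counted from the minimum at the reactant end of the path. Compare the two ends of the path, and the calculation gives a reaction energy of 4.2 kcal/mol in electronic energy between the minima at the two ends of the path at ωB97M-V/def2-TZVP//B3LYP-D3(BJ)/def2-SVP in the gas phase. How high is the climb itself? The computed answer is a barrier of 13.7 kcal/mol in electronic energy above the minimum at the reactant end of the path at ωB97M-V/def2-TZVP//B3LYP-D3(BJ)/def2-SVP in the gas phase. The blind forecast of 22.0 kcal/mol for the barrier in electronic energy above the minimum at the reactant end of the path at ωB97M-V/def2-TZVP//B3LYP-D3(BJ)/def2-SVP in the gas phase came out 8.3 kcal/mol too high.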